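`COC(=O)[N:7]=[N+:1]=[N-:9].FC(F)[C:5]#[CH:2]`

The ester group sits directly on N7, the nitrogen at one end of the azide chain N7, N1, N9, and N9 at the other end carries no group. On the alkyne, C5 bears the difluoromethyl group and C2 bears a single hydrogen. The reaction as drawn is `COC(=O)[N:7]=[N+:1]=[N-:9].FC(F)[C:5]#[CH:2]>>COC(=O)[n:7]1[n:1][n:9][c:5](C(F)F)[cH:2]1`. As drawn, from left to right, this step is a 1,3-dipolar cycloaddition of an azide to an alkyne. Two new bonds form: N7-C2 and N9-C5. The drawn product has a five-membered ring.

From the structures one would expect both groups to pull electron density, which would leave neither orbital pairing strongly favoured and should push the barrier up. The forecaster reasoned that the ester on N7 should make this azide a more reactive dipole. It judged that the net effect would be a slight nudge downward. The forecaster expected energy to be released, since two pi bonds would be traded for two sigma bonds and a stable ring would form. It also expected the ester on nitrogen to weaken the stabilisation of that ring slightly.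

How high is the climb? Here the level is ωB97M-V/def2-TZVP//B3LYP-D3(BJ)/def2-SVP in the gas phase, energies are told in electronic energy and a barrier is measured from the separated molecules, save where something else is named. The calculation places the saddle point at a barrier of 19.3 kcal/mol in electronic energy above the separated molecules at ωB97M-V/def2-TZVP//B3LYP-D3(BJ)/def2-SVP in the gas phase. The blind forecast of 23.0 kcal/mol for the barrier in electronic energy above the separated molecules at ωB97M-V/def2-TZVP//B3LYP-D3(BJ)/def2-SVP in the gas phase proved 3.7 kcal/mol too high.

With zero-point energy included, the saddle point stands at a barrier of 19.8 kcal/mol in electronic energy with zero-point energy above the separated molecules at ωB97M-V/def2-TZVP//B3LYP-D3(BJ)/def2-SVP in the gas phase. Enthalpy gives a barrier of 19.7 kcal/mol in enthalpy above the separated molecules at ωB97M-V/def2-TZVP//B3LYP-D3(BJ)/def2-SVP in the gas phase. Free energy brings a barrier of 30.9 kcal/mol in free energy (harmonic, 1 atm) above the separated molecules at ωB97M-V/def2-TZVP//B3LYP-D3(BJ)/def2-SVP in the gas phase. The treatment of the low modes then gives a barrier of 32.4 kcal/mol in free energy (low modes after Grimme, 1 atm) above the separated molecules at ωB97M-V/def2-TZVP//B3LYP-D3(BJ)/def2-SVP in the gas phase. The standard state of a free energy for dissolved molecules is a solute at unit molar concentration, in place of a gas at unit pressure. On that molar scale the harmonic treatment gives a barrier of 29.0 kcal/mol in free energy (harmonic, 1 M) above the separated molecules at ωB97M-V/def2-TZVP//B3LYP-D3(BJ)/def2-SVP in the gas phase. The low-mode treatment on the same scale gives a barrier of 30.5 kcal/mol in free energy (low modes after Grimme, 1 M) above the separated molecules at ωB97M-V/def2-TZVP//B3LYP-D3(BJ)/def2-SVP in the gas phase.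

All of these count from the separated molecules. The two partners also form a complex at the reactant end of the path, and the count can start there. From that point the saddle point stands at a barrier of 21.9 kcal/mol in electronic energy above the complex of the two partners at ωB97M-V/def2-TZVP//B3LYP-D3(BJ)/def2-SVP in the gas phase. Counted from the complex of the two partners the barrier in electronic energy at B3LYP-D3(BJ)/def2-SVP in the gas phase is 3.8 kcal/mol higher than counted from the separated molecules. One caution: in a basis of this size each partner borrows the other's basis functions once the two are close, which lowers the complex and the transition state by a few kcal/mol against the separated molecules (basis-set superposition).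

Now the far end of the path. The step shows a reaction energy that comes to -66.8 kcal/mol in electronic energy between the minima at the two ends of the path at ωB97M-V/def2-TZVP//B3LYP-D3(BJ)/def2-SVP in the gas phase. The geometry method gives a reaction energy that comes to -66.9 kcal/mol in electronic energy between the minima at the two ends of the path at B3LYP-D3(BJ)/def2-SVP in the gas phase. The step also has a reaction energy that comes to -70.8 kcal/mol in electronic energy between the separate, relaxed molecules of the two sides at ωB97M-V/def2-TZVP//B3LYP-D3(BJ)/def2-SVP in the gas phase. The blind forecast of -54.0 kcal/mol for the reaction energy in electronic energy between the separate, relaxed molecules of the two sides at ωB97M-V/def2-TZVP//B3LYP-D3(BJ)/def2-SVP in the gas phase proved 16.8 kcal/mol too high.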